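Which of the two ring closures open to `CC(C)=[S+][O-]` and `C#C[Si](C)(C)C` has the lower barrier?

In `C[C:9](C)=[S+:7][O-:4]` the carbon C9 carries two methyl groups and is doubly bonded to S7. S7 also carries O4, and the drawing places a formal positive charge on S7 and a formal negative charge on O4. In `C[Si](C)(C)[C:8]#[CH:6]` the carbon C8 carries the trimethylsilyl group, C6 carries a hydrogen, and a triple bond joins the two. C9 and O4 are the ends of a three-atom chain and C6 and C8 are the two alkyne carbons, so a ring of five atoms can close in two orientations. Each orientation forms two bonds.

The path named substituted carbon at oxygen is `C[C:9](C)=[S+:7][O-:4].C[Si](C)(C)[C:8]#[CH:6]>>C[Si](C)(C)[C:8]1=[CH:6][C:9](C)(C)[S:7][O:4]1`. Here C9-C6 forms and O4-C8 forms, and the silyl-bearing carbon ends up bonded to oxygen in `CC1(C)C=C([Si](C)(C)C)OS1`. The path named substituted carbon at carbon is `C[C:9](C)=[S+:7][O-:4].C[Si](C)(C)[C:8]#[CH:6]>>C[Si](C)(C)[C:8]1=[CH:6][O:4][S:7][C:9]1(C)C`. Here C9-C8 forms and O4-C6 forms, and the silyl-bearing carbon ends up bonded to C9 in `C[C:9]1(C)[S:7][O:4][CH:6]=[C:8]1[Si](C)(C)C`. In both rings C9-S7 drops to a single bond, and a double bond joins C6 and C8.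

The forecaster reasoned that C9 would act as the electrophilic end of the dipole and O4 as the nucleophilic end. The forecaster reasoned that the alkyne would answer an electrophile most strongly at C8 because positive charge would then develop on C6 and the carbon-silicon bond would stabilize it there. It reasoned that C9 should pair with C8 and that O4 should close onto C6. The forecaster judged that bringing the dimethyl-bearing C9 up to C8 with its silyl group would carry a penalty. The forecaster expected that the electronic matching would outweigh that penalty and that the substituted carbon at carbon path would have the lower barrier by a narrowed margin.

Barriers are counted from the separated molecules; unless something else is named they are given in electronic energy, in the gas phase, at ωB97M-V/def2-TZVP//B3LYP-D3(BJ)/def2-SVP. Concerning the orientation, the blind forecast that the substituted carbon at carbon path would have the lower barrier does not hold: the barrier in electronic energy above the separated molecules at ωB97M-V/def2-TZVP//B3LYP-D3(BJ)/def2-SVP in the gas phase on the substituted carbon at carbon path, 23.4 kcal/mol, is higher than that on the substituted carbon at oxygen path, 21.2 kcal/mol. The blind forecast of 2.0 kcal/mol for the gap by which the substituted carbon at carbon path would lie below the other, both barriers taken in electronic energy above the separated molecules at ωB97M-V/def2-TZVP//B3LYP-D3(BJ)/def2-SVP in the gas phase, came out 4.2 kcal/mol too large.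

The two saddle points can now be examined in turn, and on both paths the reacting atoms form a ring of five atoms at the transition state. By bond order is meant the Wiberg bond order in the IAO basis, at B3LYP-D3(BJ)/def2-SVP. The optimised structure on the first path shows C9-C6 at 2.05 Å and O4-C8 at 2.40 Å at the transition state of the substituted carbon at oxygen path. C9-C6 has covered 43% of the way to its product bond order, and O4-C8 has covered 23% of the way to its product bond order. At the transition state of the substituted carbon at oxygen path, C9-C6 is further along than O4-C8.

Turning to the second path, the optimised structure has C9-C8 at 2.36 Å and O4-C6 at 2.02 Å at the transition state of the substituted carbon at carbon path. C9-C8 has covered 30% of the way to its product bond order, and O4-C6 has covered 32% of the way to its product bond order. O4-C6 and C9-C8 are about equally far along at the transition state of the substituted carbon at carbon path. As for the place of these saddle points along the reaction, the transition state is early in both paths.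

The answer to the question can now be stated. The barrier in electronic energy above the separated molecules at ωB97M-V/def2-TZVP//B3LYP-D3(BJ)/def2-SVP in the gas phase of the substituted carbon at carbon path lies 2.2 kcal/mol above that of the substituted carbon at oxygen path. The substituted carbon at oxygen path is favoured over the substituted carbon at carbon path, of the paths computed.

For the two rings as products, the reaction energy in electronic energy between the separate, relaxed molecules of the two sides at ωB97M-V/def2-TZVP//B3LYP-D3(BJ)/def2-SVP in the gas phase on the substituted carbon at oxygen path, -41.0 kcal/mol, is higher than that on the substituted carbon at carbon path, -42.3 kcal/mol. A final pair of barriers remains to be set down: the barrier in electronic energy above the separated molecules at B3LYP-D3(BJ)/def2-SVP in the gas phase on the substituted carbon at carbon path, 13.1 kcal/mol, is higher than that on the substituted carbon at oxygen path, 9.8 kcal/mol.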